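Let us put the step on the board: `CCOC(=O)c1cc[c:8]([O:5]/[CH:9]=[N:4]/C)nc1>>CCOC(=O)c1cc[c:8]([N:4](C)[CH:9]=[O:5])nc1`.

The forecaster reasoned that the ring carbon C8 would migrate from O5 to N4 within the one molecule. The forecaster pictured N4 attacking C8 from inside the molecule, with O5 as the group displaced.

As drawn, from left to right, this step is a Chapman rearrangement.

We read the drawing slowly. C8 belongs to a six-membered ring, with the ring nitrogen beside it and the ester group on the carbon across the ring. On the left, O5 joins C8 to C9, C9 carries one hydrogen and a double bond to N4, and N4 bears the methyl group. On the right, N4 stands on C8 and keeps its methyl group and C9, and C9 has a double bond to O5. C8-N4 forms and C8-O5 breaks. O5-C9 rises to a double bond, and C9-N4 drops to a single bond.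

The forecaster reasoned that the ring nitrogen beside C8 would take up the negative charge building on the ring during the attack. It reasoned that the ester group would pull electron density from the same positions. The forecaster concluded that the ring should be strongly activated toward attack at C8. It thought that O5 would be a reasonable leaving group because it would stay tethered to C9. Against all this, the forecaster thought that the four atoms around the bridge would cost energy. It also thought that the nitrogen lone pair would overlap poorly with the ring pi system. The forecaster inferred a single figure for the barrier from that balance.

The forecaster then pictured C8 bridged nearly symmetrically between the two heteroatoms, with both bonds stretched. It reasoned that nitrogen is slightly larger than oxygen, and it concluded that the forming bond should be marginally the longer one. The forecaster thought that the energy released in forming the amide would pull the structure only slightly toward the reactant side. It concluded that the transition state would be central.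

With that on the board, we turn to the calculation. It locates a saddle point with a single imaginary frequency of 530i cm-1. What moves in that mode? C8-N4 makes up 47% of the stretching of the two forming and breaking bonds in the imaginary mode, and C8-O5 makes up 53% of the stretching of the two forming and breaking bonds in the imaginary mode.

How long are the two bonds on C8? We take the oxygen side to begin with, walking along the path from the left of the drawing. The optimised structures have C8-O5 measuring 1.37 Å at the reactant end of the path and C8-O5 measuring 1.67 Å at the transition state. The forecast of 1.92 Å for C8-O5 was 0.25 Å too long.

Now the nitrogen side, read from the right of the drawing. Here the path has C8-N4 measuring 1.41 Å at the product end of the path and C8-N4 measuring 1.80 Å at the transition state. The forecast of 1.98 Å for C8-N4 was 0.18 Å too long.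

How far have the bonds come at the saddle point? For this question and for the atoms, charges are IAO charges and bond orders are Wiberg bond orders in the IAO basis. The structure has C8-N4 with a bond order of 0.51 at the transition state and C8-O5 with a bond order of 0.59. Around C9 we find O5-C9 with a bond order of 1.29 and C9-N4 with a bond order of 1.61. C8-N4 stands at 47% of its change in bond order, and C8-O5 stands at 41% of its change in bond order. The two forming and breaking bonds have made 44% of their change in bond order on average. The blind forecast that the transition state would be central holds: the transition state is central.

What do the atoms carry along the way? On the nitrogen we have N4 with a charge of -0.30 e at the reactant end of the path and N4 with a charge of -0.21 e at the transition state. On the oxygen we have O5 with a charge of -0.31 e at the reactant end of the path and O5 with a charge of -0.37 e at the transition state. The migrating carbon shows C8 with a charge of 0.34 e at the reactant end of the path and C8 with a charge of 0.36 e at the transition state.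

That leaves the energies. For these, the level is B3LYP-D3(BJ)/def2-SVP in the gas phase, the energies are given in enthalpy and a barrier is counted from the reactant at its lowest located minimum, unless something else is named. The two ends of the step are separated by a reaction energy that comes to -23.9 kcal/mol in enthalpy between the reactant and the product, each at its lowest located minimum at B3LYP-D3(BJ)/def2-SVP in the gas phase.

How high is the climb? The saddle point stands at a 35.9 kcal/mol barrier in enthalpy above the reactant at its lowest located minimum at B3LYP-D3(BJ)/def2-SVP in the gas phase. The blind forecast of 30.0 kcal/mol for the barrier in enthalpy above the reactant at its lowest located minimum at B3LYP-D3(BJ)/def2-SVP in the gas phase was 5.9 kcal/mol too low.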